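`C/[N:7]=[C:2](\C)[O:3][c:9]1ccccc1F>>C[N:7]([C:2](C)=[O:3])[c:9]1ccccc1F`

`CCC(=O)c1cccc[c:9]1[O:3]/[C:2](C)=[N:7]/C>>CCC(=O)c1cccc[c:9]1[N:7](C)[C:2](C)=[O:3]`

The two reactions shown share their class: either one, taken from left to right as drawn, is a Chapman rearrangement.

One group is all that separates the two reactions: the fluoro member has a fluorine atom on the benzene ring where the propanoyl member has a propanoyl group, a ketone carbonyl bearing an ethyl chain. On the left-hand side of each reaction stands an aryl imidate: the ring is joined through C9 to O3, O3 is joined to C2, C2 carries a methyl group and a double bond to N7, and N7 carries a methyl group. On the right-hand side stands a tertiary amide: N7 is bonded to the ring through C9, to its methyl group and to C2, and C2 holds its methyl group and a double bond to O3. In both members, C9-N7 is a new bond on the right-hand side, and C9-O3 is gone. O3-C2 rises to a double bond, and C2-N7 drops to a single bond. The changed group stands on none of these atoms. In the fluoro member, the fluorine is on the ring carbon next to C9, on both sides of the reaction. In the propanoyl member, the group is attached through its carbonyl carbon to that same ring position, again on both sides.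

Reaction energies are ranked with their signs, the more negative being the lower, and not ranked at 1.0 kcal/mol or less apart; the four numbers rest on the structures optimised in the gas phase; one definition serves both members: right-hand side less left-hand side, taken between the reactant and the product, each at its lowest located minimum; the four reaction energies are electronic energies, computed at B3LYP-D3(BJ)/def2-SVP.

The fluoro member's reaction energy in the gas phase amounts to -21.9 kcal/mol, the propanoyl member's to -19.5 kcal/mol; the two differ by 2.4 kcal/mol, with the fluoro member the lower.

The reaction energies in a conductor-like polarizable continuum model of acetonitrile are -23.2 kcal/mol (the fluoro member) and -20.7 kcal/mol (the propanoyl member); the fluoro member's reaction energy is the lower of the two, by 2.5 kcal/mol.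

Run the propanoyl member's reaction forwards and the fluoro member's backwards, on paper: the energy of that exchange is the propanoyl member's reaction energy less the fluoro member's.

Putting the conductor-like model of acetonitrile in place of the gas phase shifts the fluoro member's reaction energy by -1.3 kcal/mol and the propanoyl member's by -1.2 kcal/mol; that takes the difference from +2.4 kcal/mol to +2.5 kcal/mol: a change of 0.1 kcal/mol.

Within the class (178 counted pairs from 132 reactions), a reaction energy shifts by 1.3 kcal/mol in the median, a difference by 0.3 kcal/mol (sizes only); eight in ten differences change by 0.9 kcal/mol at most; ranking is possible in the gas phase for 67 pairs: in the conductor-like model of acetonitrile the ranking comes out the same in 47, opposite in 1, too close to call in 19; this pair was itself counted for the class.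

For a pair of the class that was not counted, take the difference as it stands in the gas phase and use that value in the conductor-like model of acetonitrile: eight pairs out of ten stay within 0.9 kcal/mol; of the 67 ranked pairs the ranking survives in 47; one reaction energy alone shifts by 1.3 kcal/mol in the median, at least double the 0.3 kcal/mol of a difference; whether the continuum model is right in itself, these counts do not say.

Carried over unchanged, this pair's difference would be off by 0.1 kcal/mol, within the 0.9 kcal/mol allowed; in the gas phase as in the conductor-like model of acetonitrile, the lower reaction energy belongs to the fluoro member.

How often such an estimate holds was counted on some computed cases of the class; for further cases it may hold less often.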